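Look at the drawn structures with me. The reactant is `C1CCC([C:7](=[CH2:4])/[CH:9]=[CH:5]\[CH3:8])C1`. C7 carries a cyclopentyl ring and the methylene end C4, and it is joined to C9. C9 is doubly bonded to C5, and C5 bears the methyl carbon C8, which holds H8. The product is `C1CCC(/[C:7]([CH3:4])=[CH:9]/[CH:5]=[CH2:8])C1`.

What has to happen? H8-C8 breaks and H8-C4 forms. C8-C5 rises to a double bond, and C9-C7 rises to a double bond. C5-C9 drops to a single bond, and C7-C4 drops to a single bond. One hydrogen moves from one end of the diene to the other, and both double bonds move along by one position.

How high would you put the climb, with only the drawing in hand? The forecaster reasoned that a hydrogen shared between two distant carbons in a cyclic array should cost a good deal of energy. It thought that the alkyl groups on the skeleton would ease this somewhat, and that the internal cyclopentyl group would change the barrier only weakly. For the reaction energy, the forecaster argued that the product should gain a trisubstituted double bond and shed the cis compression of the methyl group. The forecaster concluded that the product should be slightly more stable.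

Now you need a convention: the level is ωB97M-V/def2-TZVP//B3LYP-D3(BJ)/def2-SVP in the gas phase and the energies are given in electronic energy, unless something else is named; a barrier is counted from the reactant at its lowest located minimum. For this saddle point the calculation gives a barrier of 37.7 kcal/mol in electronic energy above the reactant at its lowest located minimum at ωB97M-V/def2-TZVP//B3LYP-D3(BJ)/def2-SVP in the gas phase. On the barrier, the blind forecast of 34.0 kcal/mol for the barrier in electronic energy above the reactant at its lowest located minimum at ωB97M-V/def2-TZVP//B3LYP-D3(BJ)/def2-SVP in the gas phase was 3.7 kcal/mol too low. The blind forecast of -2.0 kcal/mol for the reaction energy in electronic energy between the separate, relaxed molecules of the two sides at ωB97M-V/def2-TZVP//B3LYP-D3(BJ)/def2-SVP in the gas phase was exactly right, which counts as a hit.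

Is that the only number you may quote for this climb? Walk through the kinds of energy. With the vibrations at their lowest level counted in, you have a barrier of 35.0 kcal/mol in electronic energy with zero-point energy above the reactant at its lowest located minimum at ωB97M-V/def2-TZVP//B3LYP-D3(BJ)/def2-SVP in the gas phase. Next, going from electronic energy to enthalpy at B3LYP-D3(BJ)/def2-SVP in the gas phase lowers the barrier, counted from the reactant at its lowest located minimum, by 3.3 kcal/mol. The free energy of activation is the difference in free energy between the saddle point and the reactant, thermal and entropic terms included. In that kind you find a barrier of 35.7 kcal/mol in free energy (harmonic, 1 atm) above the reactant at its lowest located minimum at ωB97M-V/def2-TZVP//B3LYP-D3(BJ)/def2-SVP in the gas phase. Treating the low modes differently leaves you with a barrier of 35.7 kcal/mol in free energy (low modes after Grimme, 1 atm) above the reactant at its lowest located minimum at ωB97M-V/def2-TZVP//B3LYP-D3(BJ)/def2-SVP in the gas phase. Change the standard state and you read a barrier of 35.7 kcal/mol in free energy (harmonic, 1 M) above the reactant at its lowest located minimum at ωB97M-V/def2-TZVP//B3LYP-D3(BJ)/def2-SVP in the gas phase.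

And from where do you count? Start at the other zero, and the same saddle point stands at a barrier of 36.8 kcal/mol in electronic energy above the minimum at the reactant end of the path at ωB97M-V/def2-TZVP//B3LYP-D3(BJ)/def2-SVP in the gas phase.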